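What can be read off the drawing, before any calculation enters? Here is the reaction with its labels: `n1([C@H]2[C@H](O)[C@@]([C@H](O2)CO)(O)[C:6]#[CH:1])c2nc(Cl)nc(c2nc1)NCc1cccc(c1)Cl.C1CCC([N:3]=[N+:5]=[N-:4])CC1>>C1CCC([n:3]2[cH:1][c:6]([n:4][n:5]2)[C@]2([C@H](O[C@@H](n3c4c(nc3)c(NCc3cccc(c3)Cl)nc(Cl)n4)[C@@H]2O)CO)O)CC1`. In the substrate, C1 bears one hydrogen. C6 is bonded to a ring carbon that carries a hydroxyl group and bears no hydrogen. In the cyclohexyl azide, N3 carries the cyclohexyl ring, N4 is the terminal nitrogen and N5 stands between them.

Which bonds must change? In the product, C1-N3 and C6-N4 are new bonds, and C1 and C6 belong to a ring with the azide nitrogens. The drawing shows a cycloaddition of an azide to a terminal alkyne that gives the 1,4-triazole.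

What should one expect from these structures? The forecaster was given the structures, the changing bonds, the method and what was asked, and no number. The forecaster reasoned that the cost of bending both partners would make up the bulk of the barrier. Contact between the cyclohexyl ring and the substrate was expected to lower that barrier slightly, while the tertiary centre beside C6 was expected to push it the other way. The forecaster expected that centre to hinder the approach of N4, and it reasoned that the hydrogen-bearing C1 would be freely accessible. The forecaster concluded that C1-N3 should be the shorter forming bond at the transition state, with C6-N4 the longer. The energies and geometries rest on OrbMol v2 (a neural network potential). The potential approximates ωB97M-V/def2-TZVPD. Energies and geometries both include a correction from a small network trained on similar steps at the potential's target DFT level.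

What has to be known next is how far apart the reacting atoms stand at the saddle point. The computed saddle point has lengths of 2.11 Å for C1-N3 and 2.22 Å for C6-N4. The forecast of 2.10 Å for C1-N3 was 0.01 Å too short. The forecast of 2.24 Å for C6-N4 turned out 0.02 Å too long. And how far apart do the same atoms stand on the product side? The computation finds a C1-N3 separation of 1.35 Å in the path's last minimum and C6-N4 measuring 1.36 Å in the path's last minimum.

A distance is only one measure, so what bonding do the transition-state distances carry? GFN2-xTB yielded charges and Wiberg bond orders. The forming bonds show C1-N3 with a bond order of 0.26 in the transition state and C6-N4 with a bond order of 0.24. And what of the alkyne and the azide themselves? That same structure has C1-C6 with a bond order of 2.60 and N5-N4 with a bond order of 2.09.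

None of this gives an energy, and the height of the step remains to be asked. Values are gas-phase electronic energy, measured from the separate molecules. For this step the calculation finds a barrier of 19.7 kcal/mol. The blind forecast of 19.0 kcal/mol for the barrier proved 0.7 kcal/mol too low. Where does the step end? The computed figure for the drawn product is an energy change of -77.8 kcal/mol, between the isolated, relaxed molecules of the two sides. One initial conformer stands behind the barrier.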